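Student: How do I find, from the two drawn structures alone, which bonds change here, what the saddle point looks like and how high the barrier is?

Let us take the problem as it is set. The reaction is `[H]/N=[C:6]([CH:8]=C)\[C:7](O)=[CH:5]\C>>[H]/N=[C:6]1/[C@:7](O)([CH:8]=C)[C@H:5]1C`. On the convention for the answer: barriers are counted from the reactant as the data set optimised it on its own; unless something else is named they are given in electronic energy, in the gas phase, at B3LYP-D3/TZVP. The saddle point and the energies, at B3LYP-D3/TZVP, come from the RGD1 data set, which assigned the saddle point to this reaction with a trained classifier and reports no path followed from it at a DFT level; ours, on the data set's geometries, are the bond orders and charges, at B3LYP-D3(BJ)/def2-SVP. Wanted are the barrier and the lengths of C7-C8, C6-C5 and C6-C8 at the transition state.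

Begin with the reactant. C6 is the imine carbon; it carries the nitrogen, the vinyl group through C8, and a single bond to C7. C7 bears the hydroxyl group and is doubly bonded to C5, which carries the methyl group. Now the product. C6, C7 and C5 make up a three-membered ring, C6 keeps its double bond to nitrogen, and the vinyl group sits on C7 beside the hydroxyl group. Setting the two pictures side by side gives the list of changes. C6-C5 forms and closes the ring. C6-C8 breaks. C7-C8 forms. C7-C5 drops to a single bond. The reacting atoms C5, C6, C7 and C8 make a ring of four atoms at the transition state.

How high should the barrier be? The forecaster reasoned that several costs fall due at once. It reasoned that the enol double bond is spent on a small ring, that the imine carbon takes on a new bond while its carbon substituent departs, and that the bridging vinyl group would be tied only weakly to both carbons. The forecaster thought that the hydroxyl group and the nitrogen could offset a part of the developing charge. The barrier was therefore expected to lie above usual pericyclic values.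

The calculation gives a barrier of 96.2 kcal/mol in electronic energy at B3LYP-D3/TZVP in the gas phase (above the reactant as the data set optimised it on its own). On the barrier: the blind forecast of 60.0 kcal/mol for the barrier in electronic energy at B3LYP-D3/TZVP in the gas phase (above the reactant as the data set optimised it on its own) came out 36.2 kcal/mol too low. For the two sides the calculation gives a reaction energy in electronic energy at B3LYP-D3/TZVP in the gas phase (between the molecules of the two sides, each as the data set optimised it on its own) that comes to 27.5 kcal/mol. The way back has a reverse barrier of 68.8 kcal/mol in electronic energy at B3LYP-D3/TZVP in the gas phase (above the product as the data set optimised it on its own).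

What does the saddle point look like? The forecaster expected the ring-closing bond to be the more advanced of the two new bonds. It reasoned that the vinyl bridge would stand at a greater distance from its new partner, since it thought that the migration would be less advanced than the ring closure.

The calculated saddle point shows lengths of 1.74 Å for C7-C8 and 2.45 Å for C6-C5 and 1.87 Å for C6-C8 at the transition state. On the bond from the vinyl group to its new carbon: the forecast of 2.15 Å for C7-C8 came out 0.41 Å too long. On the ring-closing bond: the forecast of 1.98 Å for C6-C5 came out 0.47 Å too short.

How far has each bond changed in this one picture? A word on terms: by bond order is meant the Wiberg bond order in the IAO basis, by charge the IAO charge, at B3LYP-D3(BJ)/def2-SVP on the data set's geometries. On the two new bonds: C7-C8 stands at 56% of its change in bond order at the transition state, and C6-C5 stands at 26% of its change in bond order. The forecaster's guess that the ring-closing bond would be the more advanced of the two did not hold. For the bond that breaks, C6-C8 stands at 58% of its change in bond order. The former double bond has a bond order of 1.21 for C7-C5. As a whole, the calculation gives a synchronicity of 0.77 at the transition state, and the saddle point is central.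

In short: a barrier of 96.2 kcal/mol in electronic energy at B3LYP-D3/TZVP in the gas phase (above the reactant as the data set optimised it on its own); C7-C8 at 1.74 Å and C6-C5 at 2.45 Å and C6-C8 at 1.87 Å at the transition state.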